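Take the step as drawn, `O=C1CC[N+:2](=[CH2:6])[N-:4]1.COC(OC)[CH:1]=[CH2:5]>>COC(OC)[C@H:1]1[CH2:6][N:2]2CCC(=O)[N:4]2[CH2:5]1`, and look at what sits on the reacting atoms. N4 carries the formal negative charge and is bonded to the ring carbonyl carbon. N2 carries the formal positive charge and holds C6, a plain methylene end, by a double bond. On the alkene, C5 is a terminal methylene and C1 bears the dimethoxymethyl group. The drawing calls for two new bonds: C6-C1 forms and N4-C5 forms. C6-N2 drops to a single bond, and C1-C5 drops to a single bond.

The step drawn here, read from left to right, is a 1,3-dipolar cycloaddition of an azomethine imine to an alkene.

The transition state in the calculation has the endo shape. How high is it? One saddle point can carry several correct figures, so which kind of energy is being quoted, and from where is the count taken?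

To begin with the plainest figure: unless the sentence names something else, read every energy as electronic energy at ωB97M-V/def2-TZVP on geometries from B3LYP-D3(BJ)/def2-SVP in the gas phase and every barrier as measured from the separated molecules. The calculation gives this saddle point an 8.7 kcal/mol barrier at ωB97M-V/def2-TZVP//B3LYP-D3(BJ)/def2-SVP in the gas phase, in electronic energy, above the separated molecules. Next along the line comes a 10.5 kcal/mol barrier at ωB97M-V/def2-TZVP//B3LYP-D3(BJ)/def2-SVP in the gas phase, in electronic energy with zero-point energy, above the separated molecules. One step on stands a 9.8 kcal/mol barrier at ωB97M-V/def2-TZVP//B3LYP-D3(BJ)/def2-SVP in the gas phase, in enthalpy, above the separated molecules.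

Next comes the quantity that enters the rate expression: the gap between the transition state and the starting species at a stated temperature and standard state, with heat and disorder both counted. Its first figure is a 24.1 kcal/mol barrier at ωB97M-V/def2-TZVP//B3LYP-D3(BJ)/def2-SVP in the gas phase, in free energy (harmonic, 1 atm), above the separated molecules. Two choices remain open inside it: the handling of the low modes and the standard state. The low-mode handling brings a 24.7 kcal/mol barrier at ωB97M-V/def2-TZVP//B3LYP-D3(BJ)/def2-SVP in the gas phase, in free energy (low modes after Grimme, 1 atm), above the separated molecules. The standard state brings a 22.3 kcal/mol barrier at ωB97M-V/def2-TZVP//B3LYP-D3(BJ)/def2-SVP in the gas phase, in free energy (harmonic, 1 M), above the separated molecules. With both choices made, the figure is a 22.8 kcal/mol barrier at ωB97M-V/def2-TZVP//B3LYP-D3(BJ)/def2-SVP in the gas phase, in free energy (low modes after Grimme, 1 M), above the separated molecules.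

All of these start from the two molecules apart. The reactant end of the path is a second place to start. From there the calculation finds a 14.9 kcal/mol barrier at ωB97M-V/def2-TZVP//B3LYP-D3(BJ)/def2-SVP in the gas phase, in electronic energy, above the complex of the two partners. The same starting point also carries a 19.5 kcal/mol barrier at ωB97M-V/def2-TZVP//B3LYP-D3(BJ)/def2-SVP in the gas phase, in free energy (harmonic, 1 M), above the complex of the two partners.

How far apart do the two zeros lie? Counted from the complex of the two partners the barrier in electronic energy at B3LYP-D3(BJ)/def2-SVP in the gas phase is 8.4 kcal/mol higher than counted from the separated molecules. One caution: in a basis of this size each partner borrows the other's basis functions once the two are close, which lowers the complex and the transition state by a few kcal/mol against the separated molecules (basis-set superposition).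

And where does the step lead, once the new ring is closed? The path has a reaction energy of -35.1 kcal/mol at B3LYP-D3(BJ)/def2-SVP in the gas phase, in electronic energy, between the minima at the two ends of the path. It also has a reaction energy of -38.5 kcal/mol at ωB97M-V/def2-TZVP//B3LYP-D3(BJ)/def2-SVP in the gas phase, in electronic energy, between the minima at the two ends of the path.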